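Before any number is quoted, what do the drawn structures say? In `C[CH:1]=[CH2:3]` a methyl group sits on C1, while C3 is a bare methylene end. In `FC(F)(F)[C:9](=[O:6])[O:4][OH:10]` a trifluoromethyl group sits on C9, the carbonyl carbon, which also carries O6 and O4. O4 is joined to O10, and O10 carries H10. The products are `C[C@@H:1]1[CH2:3][O:10]1` and `FC(F)(F)[C:9]([OH:6])=[O:4]`. To get there, C3-O10 forms and C1-O10 forms, so O10 ends up in a three-membered ring. The bond O10-O4 breaks, O10-H10 breaks, and H10-O6 forms, so the hydrogen ends on the former carbonyl oxygen.

How high is the saddle point of this step? And is there one answer to that question, or several? A convention has to be fixed at the outset: what follows is electronic energy at ωB97M-V/def2-TZVP on geometries from B3LYP-D3(BJ)/def2-SVP in the gas phase wherever nothing else is named, with each barrier counted from the separated molecules. Under that convention the calculation finds a barrier of 17.4 kcal/mol in electronic energy above the separated molecules at ωB97M-V/def2-TZVP//B3LYP-D3(BJ)/def2-SVP in the gas phase.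

What does the kind of energy do to this figure? Zero-point energy is the vibrational energy that a molecule keeps even in its lowest state. With it included, the step has a barrier of 17.6 kcal/mol in electronic energy with zero-point energy above the separated molecules at ωB97M-V/def2-TZVP//B3LYP-D3(BJ)/def2-SVP in the gas phase. The next kind to ask about is enthalpy, and here the computed value is a barrier of 17.5 kcal/mol in enthalpy above the separated molecules at ωB97M-V/def2-TZVP//B3LYP-D3(BJ)/def2-SVP in the gas phase. Then comes free energy, where the saddle point stands at a barrier of 28.1 kcal/mol in free energy (harmonic, 1 atm) above the separated molecules at ωB97M-V/def2-TZVP//B3LYP-D3(BJ)/def2-SVP in the gas phase. As for the size of that last move, going from electronic energy to free energy (harmonic, 1 atm) at B3LYP-D3(BJ)/def2-SVP in the gas phase raises the barrier, counted from the separated molecules, by 10.7 kcal/mol. How are the low modes handled? With the other treatment the result is a barrier of 29.4 kcal/mol in free energy (low modes after Grimme, 1 atm) above the separated molecules at ωB97M-V/def2-TZVP//B3LYP-D3(BJ)/def2-SVP in the gas phase. Which standard state is meant? At the other one, the harmonic figure is a barrier of 26.2 kcal/mol in free energy (harmonic, 1 M) above the separated molecules at ωB97M-V/def2-TZVP//B3LYP-D3(BJ)/def2-SVP in the gas phase, and the figure with treated low modes is a barrier of 27.5 kcal/mol in free energy (low modes after Grimme, 1 M) above the separated molecules at ωB97M-V/def2-TZVP//B3LYP-D3(BJ)/def2-SVP in the gas phase.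

What if the geometries stay and only the level is exchanged? Side by side, with the saddle point and the minima on both sides kept as optimised at B3LYP-D3(BJ)/def2-SVP, the barrier in electronic energy above the separated molecules in the gas phase comes to 7.3 kcal/mol at B3LYP-D3(BJ)/def2-SVP, 5.1 kcal/mol at B3LYP-D3(BJ)/6-31G(d), 7.7 kcal/mol at B3LYP-D3(BJ)/def2-TZVP, 10.9 kcal/mol at PBE0-D3(BJ)/def2-SVP and 17.4 kcal/mol at ωB97M-V/def2-TZVP. Measured against the geometry's own level, in electronic energy in the gas phase, the change from B3LYP-D3(BJ)/def2-SVP to B3LYP-D3(BJ)/6-31G(d)//B3LYP-D3(BJ)/def2-SVP lowers the barrier, counted from the separated molecules, by 2.2 kcal/mol. With the other basis, in electronic energy in the gas phase, the change from B3LYP-D3(BJ)/def2-SVP to B3LYP-D3(BJ)/def2-TZVP//B3LYP-D3(BJ)/def2-SVP moves the barrier, counted from the separated molecules, by 0.4 kcal/mol, which counts as about the same. With the other functional, in electronic energy in the gas phase, the change from B3LYP-D3(BJ)/def2-SVP to PBE0-D3(BJ)/def2-SVP//B3LYP-D3(BJ)/def2-SVP raises the barrier, counted from the separated molecules, by 3.6 kcal/mol.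

What remains is the medium. For toluene, going from the gas phase to a conductor-like polarizable continuum model of toluene at B3LYP-D3(BJ)/def2-SVP, in electronic energy, lowers the barrier, counted from the separated molecules, by 1.4 kcal/mol, and going from the gas phase to the SMD (solvation model based on density) continuum model of toluene at B3LYP-D3(BJ)/def2-SVP, in electronic energy, lowers the barrier, counted from the separated molecules, by 1.5 kcal/mol. For acetonitrile, going from the gas phase to a conductor-like polarizable continuum model of acetonitrile at B3LYP-D3(BJ)/def2-SVP, in electronic energy, lowers the barrier, counted from the separated molecules, by 2.9 kcal/mol, and going from the gas phase to the SMD (solvation model based on density) continuum model of acetonitrile at B3LYP-D3(BJ)/def2-SVP, in electronic energy, lowers the barrier, counted from the separated molecules, by 3.0 kcal/mol.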